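The bonds to be made and broken are read off the labelled reaction `Clc1ccc([C:9](/[CH:7]=[CH:4]\[CH:8]=[CH2:2])=[O:5])cc1>>Clc1ccc([C:9]2=[CH:7][CH:4]=[CH:8][CH2:2][O:5]2)cc1`. As drawn, from left to right, this step is a 6 pi electrocyclic ring closure. One bond forms, C2-O5, and no bond breaks outright; every other change is a change of order along the chain between O5 and C2. The reactant is an open-chain conjugated dienone. Its chain runs from the oxygen O5 through the carbonyl carbon C9 and the alkene carbons C7, C4 and C8 to the methylene end C2. Three double bonds are drawn in it, C9-O5, C4-C7 and C2-C8, with the single bonds C7-C9 and C8-C4 between them. The C4-C7 double bond is drawn with C9 and C8 cis to each other.

Closing the chain joins the methylene carbon C2 to the carbonyl oxygen O5. C9-O5 drops to a single bond, and C7-C9 rises to a double bond. C4-C7 drops to a single bond, and C8-C4 rises to a double bond. C2-C8 drops to a single bond. The three double bonds of the chain thus become two double bonds and the new single bond C2-O5. No hydrogen moves between atoms in the step.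

The product holds a six-membered ring with one oxygen atom and five carbon atoms. Read around that ring from O5, the bonds run single to C9, double to C7, single to C4, double to C8, single to C2 and single back to O5.

Among the reacting atoms, C9 alone carries a substituent other than hydrogen: a para-chlorophenyl group, attached through the ring carbon opposite the chlorine. This group stays on C9 from reactant to product, and no bond of the aryl ring stands among those that change. C7, C4 and C8 each carry one hydrogen, C2 carries two, and O5 carries no substituent. In the product, C9 is bonded to O5, to C7 and to the aryl group, and C2 is a methylene carbon bonded to O5 and C8.

A bond's progress is the share made of its change in Wiberg bond order from end to end of the path; the energies, electronic, in the gas phase, at B3LYP-D3(BJ)/def2-SVP, count from the minimum at the reactant end of the path. The step has a barrier of 16.9 kcal/mol and a reaction energy of -5.4 kcal/mol. At the saddle point C2-O5 measures 1.98 Å (bond order 0.37). There the forming bond has come 37% of its way; in its class, 174 steps computed alike, the median is 40% and eight of ten lie between 37% and 41%: this step lies at the lower edge of that span, within a point of its end. Cut in two at their median reaction energy, -22.7 kcal/mol, these steps part so: the more downhill half has its saddle points at a median of 41%, the other half at 39%: 2 points apart, the more downhill half the further along, but step by step the tie is weak (a correlation of -0.45 between reaction energy and progress; short of -0.50): in this class the two halves do not part clearly; this step is of the less downhill half. Its class beside two others computed alike, in the order of their median reaction energies; each gives that median and the median of how far the bonds have come at the saddle points: 57 steps of the kind a 1,3-dipolar cycloaddition of an azomethine imine to an alkyne: -58.7 kcal/mol, 24%; this step's own class, 174 steps: -22.7 kcal/mol, 40%; 143 steps of the kind a [2+2] cycloreversion of a beta-lactone to a ketene and a carbonyl compound: +25.4 kcal/mol, 62%. In this step's class the bonds have come within 3 points of the class's median in eight of ten or more of the steps: so much to allow for on a next step of the class.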